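What a forecaster could see was the reaction as drawn, `CC(C)[O-:3].C1CC[CH:2]([Br:5])CC1>>CC(C)[O:3][CH:2]1CCCCC1.[Br-:5]`, and the bonds that change in it; the computed numbers stayed hidden from it. As drawn, from left to right, this step is a bimolecular nucleophilic substitution of an alkyl halide by an anion. Partner A is `CC(C)[O-:3]`, which bears O3, and partner B is `[Br:5][CH:2]1CCCCC1`, which bears C2 and Br5. Partner A has two methyl groups on the carbon that bears the negatively charged oxygen. Partner B is a six-membered carbon ring with one bromine on it. C2 bears Br5 and is bonded to two ring carbons. O3-C2 forms and C2-Br5 breaks, which leaves an ether and a bromide anion.

The forecaster reasoned that O3 would attack C2 from the side opposite Br5. It expected the two ring carbons on C2 to hinder the approach of the oxygen. The forecaster pictured the ring flattening around C2 as the substituents swing through the plane. It thought the ring methylenes would press against the incoming oxygen. The branched alkoxide should add further resistance. The forecaster judged the alkoxide a strong nucleophile and bromide a good leaving group. It reasoned that the medium should favour the localised charge of the alkoxide in the complex, which would push the barrier upward from there. The forecaster concluded that the hindrance at C2 and O3 would set the height of the barrier. It expected a compact transition state, with O3 close to C2 and with C2-Br5 stretched. The forecaster also expected a symmetric change in bond order. It concluded that a strong nucleophile and a good leaving group would put the transition state at the centre of the path.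

In the calculation, the path runs in one stage. The geometry starts from C2-Br5 at 2.04 Å at the reactant end of the path. The saddle point has a single imaginary frequency of 302i cm-1. Its geometry shows C2-Br5 at 2.51 Å at the transition state. The forecast of 2.45 Å for C2-Br5 came out 0.06 Å too short, which counts as a hit. The oxygen side of the same structure has O3-C2 at 2.52 Å. The forecast of 2.05 Å for O3-C2 came out 0.47 Å too short. The product end of the path then has O3-C2 at 1.43 Å at the product end of the path. The three reacting atoms stand at an angle O3-C2-Br5 of 153° at the transition state. O3-C2 makes up 53% of the stretching of the two forming and breaking bonds in the imaginary mode, and C2-Br5 makes up 47% of the stretching of the two forming and breaking bonds in the imaginary mode.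

How far have the two bonds come at this point? Charges are IAO charges and bond orders are Wiberg bond orders in the IAO basis, at B3LYP-D3(BJ)/ma-def2-SVP (with p functions on hydrogen). The saddle point carries a bond order of 0.18 for O3-C2 at the transition state and a bond order of 0.46 for C2-Br5. O3-C2 has made 20% of its change in bond order, and C2-Br5 has made 49% of its change in bond order. At the transition state, C2-Br5 is further along than O3-C2. The change in bond order is thus less symmetric than the forecaster expected. The sequence of the two changes comes next: along the path C2-Br5 changes before O3-C2. Electron flow between the partners appears in the charges: partner A has given up 0.18 e of charge at the transition state, and partner B has taken up 0.18 e of charge at the transition state. The two forming and breaking bonds have made 34% of their change in bond order on average at the transition state. As to where the saddle point lies, the blind forecast that the transition state would be central does not hold: the saddle point is early.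

The energies remain. For these, energies are given in free energy (low modes after Grimme, 1 M) at ωB97M-V/def2-TZVP//B3LYP-D3(BJ)/ma-def2-SVP (with p functions on hydrogen) in a conductor-like polarizable continuum model of acetonitrile, unless something else is named, and a barrier is counted from the complex of the two partners; the geometries were optimised in that medium too. The whole step comes with a reaction energy in free energy (low modes after Grimme, 1 M) between the minima at the two ends of the path at ωB97M-V/def2-TZVP//B3LYP-D3(BJ)/ma-def2-SVP (with p functions on hydrogen) in a conductor-like polarizable continuum model of acetonitrile that comes to -51.9 kcal/mol. What does it cost to bring each partner into its shape at the saddle point? The electronic distortion energy of partner A at B3LYP-D3(BJ)/ma-def2-SVP (with p functions on hydrogen) in a conductor-like polarizable continuum model of acetonitrile, 0.0 kcal/mol, is smaller than that of partner B, 11.2 kcal/mol. The two distorted partners meet with an electronic interaction energy of -5.7 kcal/mol between the two distorted partners at the transition state at B3LYP-D3(BJ)/ma-def2-SVP (with p functions on hydrogen) in a conductor-like polarizable continuum model of acetonitrile. The 0.0 kcal/mol of electronic energy to distort partner A, the 11.2 kcal/mol of electronic energy to distort partner B and the electronic interaction energy of -5.7 kcal/mol between them add up to the barrier of 5.5 kcal/mol in electronic energy above the separated molecules at B3LYP-D3(BJ)/ma-def2-SVP (with p functions on hydrogen) in a conductor-like polarizable continuum model of acetonitrile. For the step itself, the calculation arrives at a barrier of 10.3 kcal/mol in free energy (low modes after Grimme, 1 M) above the complex of the two partners at ωB97M-V/def2-TZVP//B3LYP-D3(BJ)/ma-def2-SVP (with p functions on hydrogen) in a conductor-like polarizable continuum model of acetonitrile. The blind forecast of 24.0 kcal/mol for the barrier in free energy (low modes after Grimme, 1 M) above the complex of the two partners at ωB97M-V/def2-TZVP//B3LYP-D3(BJ)/ma-def2-SVP (with p functions on hydrogen) in a conductor-like polarizable continuum model of acetonitrile came out 13.7 kcal/mol too high.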